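Given `C=[C:8](C)/[N+:7](=N\O)[O-:5]>>C=[C:8](C)[O:5]/[N:7]=N/O`, where C8-O5 has to form and C8-N7 has to break, how large a correction does the barrier of such a step take, and what margin do I keep on a further step?

A class here gathers steps in which the same bonds change; in this step a carbon-oxygen bond forms and a carbon-nitrogen bond breaks; its fellow members are steps that start from one molecule, from a public data set, recomputed here. In the steps of one class the same bonds change and the same ones share an atom; the members have at most 10 non-hydrogen atoms.

Let us read the reactant from its carbon end. It is an open chain of seven non-hydrogen atoms, with no ring as drawn. C8 is an alkene carbon: it carries a methylene end through a double bond, a methyl group, and N7 through a single bond. N7 bears the formal positive charge and has three partners: C8, O5 and a second nitrogen, to which it is double-bonded. O5 is bound to N7 alone and bears the formal negative charge. The second nitrogen carries a hydroxyl group at the end of the chain. The two bonds that change share C8, and their other ends, O5 and N7, are bonded to each other in the reactant.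

The product has one new bond, C8-O5. C8 now bears the methylene end, the methyl group and O5. O5 now links C8 to N7, and N7 has two partners, O5 and the second nitrogen. Neither O5 nor N7 bears a formal charge in the product.

The two barriers told here count from the minimum at the reactant end of the path; in this class one molecule passes through the saddle point; all at B3LYP-D3(BJ)/def2-SVP, geometries and harmonic frequencies too, as an ideal gas at 298.15 K and 1 atm. From electronic to Gibbs free energy a barrier adds three changes: zero-point energy, thermal enthalpy, and entropy times minus the temperature. This step's barrier is 49.6 kcal/mol in electronic energy and 46.7 kcal/mol in free energy: a correction of -2.9 kcal/mol. Taken alone the entropy term amounts to -0.7 kcal/mol; with one molecule, translation is kept and rotation nearly so, and what changes is vibration. Counted over 137 of the class's steps, the correction has a median of -2.3 kcal/mol; the middle four fifths reach from -3.4 kcal/mol to -0.6 kcal/mol; the step told here lies inside that range. With only the electronic barrier of a further step in hand: take off 2.3 kcal/mol, keep 1.7 kcal/mol as margin; at least four of five counted steps lay inside. 49.6 kcal/mol less 2.3 kcal/mol leaves 47.3 kcal/mol; computed: 46.7 kcal/mol; the gap, 0.6 kcal/mol, lies inside the margin.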